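Which bonds do you have to make and break in `CC(C)(C)/[CH:4]=[CH:9]/[CH:1]=[CH:5]\[CH:6]=[C:7]=O>>CC(C)(C)[C@@H:4]1[CH:9]=[CH:1][CH:5]=[CH:6][C:7]1=O`? As drawn, from left to right, this step is a six-electron ring closure of a dienylketene to a cyclohexa-2,4-dienone. You make one bond, C7-C4, and you break none outright. What does the reactant look like? It is an open chain. C4 carries a tert-butyl group and one hydrogen, and it is double-bonded to C9. C9 is joined by a single bond to C1, and C1 is double-bonded to C5, with C9 and C6 drawn on the same side of that double bond. C5 is joined by a single bond to C6, C6 is double-bonded to C7, and C7 is double-bonded to oxygen, which makes up the ketene end. What happens along the chain? C9-C4, C5-C1 and C7-C6 each drop to a single bond, while C1-C9 and C6-C5 each rise to a double bond. What is new in the product? It has a ring of six carbons, with C7 now a ketone carbon and C4 a stereocentre bearing the tert-butyl group, one hydrogen, C9 and C7. Both barriers are electronic energies in the gas phase, counted from the reactant at its lowest located minimum, on geometries from B3LYP-D3(BJ)/def2-SVP. At B3LYP/def2-SVP this step's barrier is 14.1 kcal/mol, at B3LYP-D3(BJ)/def2-SVP 10.8 kcal/mol: a move by -3.3 kcal/mol. Among the 115 steps of its class computed alike the median move is -2.0 kcal/mol; between -3.6 kcal/mol and -1.0 kcal/mol lie eight of ten: this step lies inside that span. For a next step computed alike expect the barrier at B3LYP-D3(BJ)/def2-SVP within 1.6 kcal/mol of its barrier at B3LYP/def2-SVP plus the class's median: it held in eight of ten or more of these steps. Taken as it is, this step's barrier at B3LYP/def2-SVP misses the one at B3LYP-D3(BJ)/def2-SVP by 3.3 kcal/mol; adding the median gives 12.1 kcal/mol and leaves 1.3 kcal/mol: within the allowance. This step belongs to the 115 steps counted.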